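`COC(=O)c1ccc([C@H:9]2[CH:5]=[CH:7][O:4]2)cc1`

O4-C9 breaks. O4-C7 rises to a double bond, C5-C9 rises to a double bond, and C7-C5 drops to a single bond. Each reactant carries a four-membered ring with one oxygen in it, and the step opens that ring: `COC(=O)c1ccc([C@H:9]2[CH:5]=[CH:7][O:4]2)cc1>>COC(=O)c1ccc(/[CH:9]=[CH:5]/[CH:7]=[O:4])cc1` for one reaction, `C[Si](C)(C)[C@H:9]1[CH:5]=[CH:7][O:4]1>>C[Si](C)(C)/[CH:9]=[CH:5]/[CH:7]=[O:4]` for the other.

What exactly separates the two? One group: a 4-(methoxycarbonyl)phenyl group in `COC(=O)c1ccc([C@H:9]2[CH:5]=[CH:7][O:4]2)cc1`, a trimethylsilyl group in `C[Si](C)(C)[C@H:9]1[CH:5]=[CH:7][O:4]1`. Where does it stand? Directly on a reacting atom: C9 is one end of O4-C9, the bond that breaks, and one end of C5-C9.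

Three things have to be known. What does this one exchange do to the barrier? What does each transition state look like at C9? Where does the step end?

Any talk of a barrier needs its terms laid down: unless something else is named, an energy here is an electronic energy at ωB97M-V/def2-TZVP on geometries from B3LYP-D3(BJ)/def2-SVP in the gas phase, and a barrier is counted from the reactant at its lowest located minimum. With those terms in place, the calculation answers the question of the barrier: going from the trimethylsilyl member to the 4-(methoxycarbonyl)phenyl member lowers the barrier in electronic energy above the reactant at its lowest located minimum at ωB97M-V/def2-TZVP//B3LYP-D3(BJ)/def2-SVP in the gas phase by 6.7 kcal/mol, from 28.3 kcal/mol to 21.6 kcal/mol.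

A barrier is an energy, and a sceptic also wants to see the structures that stand behind it. The bond to ask about is O4-C9, the one that ends on the atom carrying the group. How long is it at the saddle point? The optimised structures have O4-C9 measuring 2.00 Å at the transition state of the trimethylsilyl member and O4-C9 measuring 1.97 Å at the transition state of the 4-(methoxycarbonyl)phenyl member.

A length is one measure, and a bond order is a second. Bond orders are Wiberg bond orders in the IAO basis, at B3LYP-D3(BJ)/def2-SVP. How much of its change has O4-C9 made by then? The share of its change in bond order that O4-C9 has made at the transition state of the trimethylsilyl member, 45%, and that at the transition state of the 4-(methoxycarbonyl)phenyl member, 48%, are about the same.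

Where does each saddle point stand on its path? In the calculation, the transition state is central in both members.

With the ring open, the end of the step is still to be checked. How do the two products compare with their reactants? The reaction energy in electronic energy between the separate, relaxed molecules of the two sides at ωB97M-V/def2-TZVP//B3LYP-D3(BJ)/def2-SVP in the gas phase for the trimethylsilyl member, -27.5 kcal/mol, and that for the 4-(methoxycarbonyl)phenyl member, -28.3 kcal/mol, are about the same.

One doubt remains: how far does the effect hang on the method? The barrier in electronic energy above the reactant at its lowest located minimum at B3LYP-D3(BJ)/def2-SVP in the gas phase for the 4-(methoxycarbonyl)phenyl member, 17.4 kcal/mol, is lower than that for the trimethylsilyl member, 25.4 kcal/mol.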